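In `c1cncc([C:4]2=[CH:7][C@@H:1]3O[C@H:8]2[CH:6]=[CH:9]3)c1>>o1[cH:8][cH:6][cH:9][cH:1]1.c1cncc([C:4]#[CH:7])c1` the bonds to be broken are C8-C4 and C1-C7; every other change among the labelled atoms is a change of bond order. The step drawn here, read from left to right, is a retro-Diels-Alder loss of an alkyne from a 7-oxanorbornadiene to a furan. The reactant `[CH:9]1=[CH:6][C@@H:8]2O[C@H:1]1[CH:7]=[C:4]2c1cccnc1` is a bicycle with two bridgehead carbons, C1 and C8, each bearing one hydrogen. Three bridges join them. The oxygen atom is the one-atom bridge, bonded to C1 and to C8. C6 and C9 make up a two-carbon bridge with a double bond between them, C6 bonded to C8 and C9 bonded to C1, and each of these two carbons bears one hydrogen. C4 and C7 make up the other two-carbon bridge, also with a double bond between them, C4 bonded to C8 and C7 bonded to C1. C7 bears one hydrogen. C4 bears the one substituent of the bicycle, a pyridine ring, attached through a ring carbon meta to the ring nitrogen. The six carbons C1, C7, C4, C8, C6 and C9 make up a six-membered ring, and the oxygen bridge closes two five-membered rings, one through C4 and C7 and one through C6 and C9. As C8-C4 and C1-C7 break, C8-C6 and C9-C1 each rise to a double bond, C6-C9 drops to a single bond, and C7-C4 rises to a triple bond. The new ring is the furan `[cH:9]1[cH:6][cH:8]o[cH:1]1`, with C1 and C8 as its two carbons bonded to oxygen, each bearing its hydrogen. The alkyne `[CH:7]#[C:4]c1cccnc1` carries the pyridine ring on C4 and a hydrogen on C7. Gas phase, electronic energies, barriers from the reactant at its lowest located minimum; the geometries come from B3LYP-D3(BJ)/def2-SVP. -1.5 kcal/mol: by so much this step's barrier moves from B3LYP-D3(BJ)/def2-SVP, 35.0 kcal/mol, to B3LYP-D3(BJ)/def2-TZVP, 33.5 kcal/mol. Over 153 steps of the class, computed alike, that change has a median of -1.6 kcal/mol; its middle eight tenths run from -2.4 kcal/mol to -1.2 kcal/mol: this step lies inside that span. The barrier at B3LYP-D3(BJ)/def2-SVP with the class's median added came within 0.8 kcal/mol of the barrier at B3LYP-D3(BJ)/def2-TZVP in eight of ten or more of these steps: allow for as much on a next step of the class. Tried on this step: 33.4 kcal/mol expected, 33.5 kcal/mol found at B3LYP-D3(BJ)/def2-TZVP: off by 0.1 kcal/mol, inside the allowance. B3LYP-D3(BJ)/def2-TZVP puts this step's barrier too low: on the same geometries ωB97M-V/def2-TZVP gives 41.9 kcal/mol.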